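Bonds to settle for `CC(C)O/[CH:3]=[CH:1]\[CH2:5][O:8][C:7]#[N:4]>>CC(C)O[C@@H:3]([CH:1]=[CH2:5])[N:4]=[C:7]=[O:8]`: N4-C3 forms and O8-C5 breaks. The reactant is an open-chain cyanate. C5 is a methylene carbon carrying O8, O8 carries C7, and C7 ends in a triple bond to N4. Along the chain, C5 is joined to C1, and C1 and C3 share a double bond, each with one hydrogen. C3 carries the isopropoxy group through its oxygen, and that group stands on the same side of the double bond as C5. It is the one substituent on the reacting carbons C1, C3 and C5; the rest of their substituents are hydrogens. At the transition state the reacting atoms N4, C7, O8, C5, C1 and C3 form a ring of six atoms. C1-C3 drops to a single bond, C5-C1 rises to a double bond, C7-O8 rises to a double bond, and N4-C7 goes from triple to double. The product is an isocyanate in which C3 is a stereocentre bearing N4, the isopropoxy oxygen, one hydrogen and a vinyl group.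

A card (a summary in numbers, counted over reactions of one class) of this reaction's class rests on 47 reactions that we have computed ourselves; each is, as drawn, a [3,3]-sigmatropic rearrangement of an allylic cyanate or thiocyanate to an isocyanate or isothiocyanate; they all start from an allyl cyanate. From one of the card's reactions to the next the (Z) group on the end carbon of the allyl part of the cyanate changes; nothing else that is drawn differs among them. Energies are electronic energies at ωB97M-V/def2-TZVP//B3LYP-D3(BJ)/def2-SVP in the gas phase; a barrier counts from the minimum at the reactant end of the path. The card's barriers: median 18.9 kcal/mol; eight in ten from 13.8 kcal/mol to 21.0 kcal/mol. On its own members, one left out at a time, the card's estimate errs by 1.7 kcal/mol on the mean and stays within two kcal/mol for 70% of them. For this reaction, left out of the count, the card says 19.0 kcal/mol. Computed, this reaction's barrier comes to 13.1 kcal/mol. The range of eight in ten of the card's barriers has this one under its lower end. The estimate missed by 5.9 kcal/mol, too high; that is larger than the card's mean error of 1.7 kcal/mol. At the saddle point, N4-C3 spans 2.42 Å to 2.66 Å over the card's middle eight tenths, is estimated at 2.52 Å and calculated at 2.71 Å; O8-C5 spans 2.02 Å to 2.08 Å over the card's middle eight tenths, is estimated at 2.04 Å and calculated at 2.04 Å.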